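Note to self: one saddle point, several barriers, so always check which one is being quoted. The step as drawn: `FC(F)(F)[C:3]([CH:5]=[CH2:4])=[CH2:1].c1cc(C[CH:7]=[O:9])ccn1>>FC(F)(F)[C:3]1=[CH:5][CH2:4][O:9][C@@H:7](Cc2ccncc2)[CH2:1]1`. C3 carries the trifluoromethyl group and is bonded to both C1 and C5. C1 and C4 are the methylene ends of the diene. C7 is the aldehyde carbon, double-bonded to O9, and its substituent is a methylene linked to a pyridine ring. Two bonds form, C1-C7 and C4-O9, and a six-membered ring closes. C3-C5 rises to a double bond. C1-C3 drops to a single bond, C5-C4 drops to a single bond, and C7-O9 drops to a single bond. As drawn, from left to right, this step is a hetero-Diels-Alder reaction of a diene with a heterodienophile.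

The forecaster reasoned that the trifluoromethyl group would pull density out of the diene. It thought the aldehyde carbonyl electron-poor as well, and it judged the two partners mismatched. The forecaster assumed the carbonyl would be a poor dienophile. It concluded that the climb should be a hard one. For the overall energy change, the forecaster reasoned that trading two pi bonds for two new single bonds should release energy. It expected the carbonyl pi bond to cost more than an ordinary alkene pi bond, with less released than in an all-carbon cycloaddition.

Energies are given in electronic energy at ωB97M-V/def2-TZVP//B3LYP-D3(BJ)/def2-SVP in the gas phase and a barrier is counted from the separated molecules, unless something else is named. The calculation gives a barrier of 23.6 kcal/mol above the separated molecules, in electronic energy at ωB97M-V/def2-TZVP//B3LYP-D3(BJ)/def2-SVP in the gas phase. The blind forecast of 28.0 kcal/mol for the barrier in electronic energy above the separated molecules at ωB97M-V/def2-TZVP//B3LYP-D3(BJ)/def2-SVP in the gas phase lies 4.4 kcal/mol over the calculated value.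

Now the kinds of energy, one at a time. The zero-point correction brings a barrier of 25.7 kcal/mol above the separated molecules, in electronic energy with zero-point energy at ωB97M-V/def2-TZVP//B3LYP-D3(BJ)/def2-SVP in the gas phase. The enthalpy of activation is the enthalpy of the saddle point minus that of the separated molecules, with zero-point and thermal terms included on both sides. That quantity appears as a barrier of 24.8 kcal/mol above the separated molecules, in enthalpy at ωB97M-V/def2-TZVP//B3LYP-D3(BJ)/def2-SVP in the gas phase. The free energy step brings a barrier of 39.1 kcal/mol above the separated molecules, in free energy (harmonic, 1 atm) at ωB97M-V/def2-TZVP//B3LYP-D3(BJ)/def2-SVP in the gas phase. Treating the low modes after Grimme gives a barrier of 40.4 kcal/mol above the separated molecules, in free energy (low modes after Grimme, 1 atm) at ωB97M-V/def2-TZVP//B3LYP-D3(BJ)/def2-SVP in the gas phase. A change of standard state leads to a barrier of 37.3 kcal/mol above the separated molecules, in free energy (harmonic, 1 M) at ωB97M-V/def2-TZVP//B3LYP-D3(BJ)/def2-SVP in the gas phase. With the low modes after Grimme, the same change leads to a barrier of 38.5 kcal/mol above the separated molecules, in free energy (low modes after Grimme, 1 M) at ωB97M-V/def2-TZVP//B3LYP-D3(BJ)/def2-SVP in the gas phase.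

Now the level of theory: one set of structures, the saddle point and the minima on both sides as optimised at B3LYP-D3(BJ)/def2-SVP, gives a barrier in electronic energy above the separated molecules in the gas phase of 17.2 kcal/mol at B3LYP-D3(BJ)/def2-SVP, 23.9 kcal/mol at M06-2X/def2-TZVP, 18.3 kcal/mol at PBE0-D3(BJ)/def2-TZVP, 20.8 kcal/mol at ωB97X-D/def2-SVP and 23.6 kcal/mol at ωB97M-V/def2-TZVP. Shift by shift, set against B3LYP-D3(BJ)/def2-SVP, PBE0-D3(BJ)/def2-TZVP//B3LYP-D3(BJ)/def2-SVP raises the barrier, counted from the separated molecules, by 1.1 kcal/mol; both barriers are in electronic energy in the gas phase. Next, set against B3LYP-D3(BJ)/def2-SVP, ωB97X-D/def2-SVP//B3LYP-D3(BJ)/def2-SVP raises the barrier, counted from the separated molecules, by 3.6 kcal/mol; both barriers are in electronic energy in the gas phase. And set against B3LYP-D3(BJ)/def2-SVP, M06-2X/def2-TZVP//B3LYP-D3(BJ)/def2-SVP raises the barrier, counted from the separated molecules, by 6.7 kcal/mol; both barriers are in electronic energy in the gas phase.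

The step ends with a -27.0 kcal/mol reaction energy between the minima at the two ends of the path, in electronic energy at ωB97M-V/def2-TZVP//B3LYP-D3(BJ)/def2-SVP in the gas phase. The geometry's own level has a -24.8 kcal/mol reaction energy between the minima at the two ends of the path, in electronic energy at B3LYP-D3(BJ)/def2-SVP in the gas phase. The calculation also has a -32.3 kcal/mol reaction energy between the separate, relaxed molecules of the two sides, in electronic energy at ωB97M-V/def2-TZVP//B3LYP-D3(BJ)/def2-SVP in the gas phase. The blind forecast of -21.0 kcal/mol for the reaction energy in electronic energy between the separate, relaxed molecules of the two sides at ωB97M-V/def2-TZVP//B3LYP-D3(BJ)/def2-SVP in the gas phase lies 11.3 kcal/mol over the calculated value.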